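Student: For the reaction `c1(ccc(O)cc1)[C@@H]1[C@H]([C@@H](c2ccc(cc2)O)[C@@H]1C(OCC[C:4]#[CH:7])=O)C(=O)OCCC#C.C1CCCC([N:3]=[N+:6]=[N-:2])C1>>c1(ccc(cc1)[C@@H]1[C@H](C(=O)OCCC#C)[C@H]([C@H]1C(=O)OCC[c:4]1[n:2][n:6][n:3]([cH:7]1)C1CCCCC1)c1ccc(cc1)O)O`, what is the barrier, and how long are the two new bonds at the transition state?

Tutor: Seeing these structures, the forecaster thought that the alkyne would be essentially unactivated. It reasoned that two methylene groups between the ester group and the alkyne would keep the ester from giving electronic help. It expected the cyclobutane and phenol parts to be spectators. The forecaster judged that the cyclohexyl group on the azide should add only a small cost, with N3 placed next to the hydrogen-bearing C7. The forecaster reasoned that bending the azide and the alkyne out of their linear shapes would be the main cost. It expected this distortion to dominate the barrier even though the reaction should be strongly exothermic. It judged the height of the barrier mainly from that distortion.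

For the two new bonds, the forecaster reasoned that the terminal nitrogen N2 would be the less hindered end, and mistook it for the more nucleophilic end, which in an azide is the substituted nitrogen. It expected N2 to run slightly ahead of N3. It thought that the alkyl group on C4 would offset this somewhat. It also thought that C7 would be open but approached by the hindered N3. The forecaster therefore expected C4-N2 to be slightly shorter than C7-N3.

Now look at the drawing itself. Only one of the two alkyne arms of the substrate reacts, and the other arm keeps its triple bond in the product. In the product C7 is bonded to N3 and C4 is bonded to N2.

Read left to right, the step is a cycloaddition of an azide to a terminal alkyne that gives the 1,4-triazole.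

The energies come next. The zero is the complex of the two partners, in gas-phase electronic energy. Behind both geometries and energies stands OrbMol v2, which is a neural network potential. The potential stands in for ωB97M-V/def2-TZVPD. A small network taught on related steps at the potential's target DFT level corrected both geometries and energies.

The step carries an activation barrier of 29.5 kcal/mol. The blind forecast of 22.0 kcal/mol for the barrier turned out 7.5 kcal/mol too low. One conformer and arrangement of the partners was followed, and a lower one may exist.

For the step as a whole the computation gives a reaction energy of -66.4 kcal/mol, between the minima at either end.

Let us turn to the bonds, beginning with the product, which has C7-N3 measuring 1.35 Å at the path's product end and a C4-N2 distance of 1.36 Å at the product end.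

For how far each bond has changed, bond orders (Wiberg) and charges stem from GFN2-xTB. The alkyne part shows C7-C4 with a bond order of 2.59 at the saddle point. The azide part shows N3-N6 with a bond order of 1.46, beside N6-N2 with a bond order of 2.09. The new bonds carry C7-N3 with a bond order of 0.27 and C4-N2 with a bond order of 0.27.

Now for your question on lengths. Next comes a C7-N3 distance of 2.12 Å at the saddle. The guess of 2.18 Å for C7-N3 lay 0.06 Å too long. The other new bond comes in with C4-N2 measuring 2.15 Å at the saddle point. The guess of 2.12 Å for C4-N2 turned out 0.03 Å too short.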